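How high is the barrier for an acetate to leave this ring as acetic acid and take a ring hydrogen along?

The step as drawn is `C1O[C@@H:9](CO)[C@@H:7](C[C@@H]1n1c(=O)[nH]c(cc1)=O)[O:6][C:1](=[O:8])C>>C[C:1]([OH:8])=[O:6].c1([nH]c(=O)ccn1[C@@H]1CO[C:9](CO)=[CH:7]C1)=O`.

Read left to right, the step is a loss of acetic acid from an acetate.

Which bonds have to change? Two bonds break, O6-C7 and C9-H9, and one forms, O8-H9. H9 is bonded to a ring carbon in the reactant and to an oxygen of the acid in the product. Within the acetate, C1-O8 becomes single and C1-O6 turns into a double bond. In the ring, C7-C9 turns into a double bond.

Which groups sit on the reacting atoms? The saturated ring of the reactant has six atoms, one of them oxygen. C7 bears the acetate through O6. C9 is its neighbour and carries H9, a hydroxymethyl group and the ring oxygen. The pyrimidine ring, bound through nitrogen, stands one methylene away from C7. In the product ring, the new double bond has the ring oxygen and the hydroxymethyl group on C9.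

What does the transition state look like? How long are the three bonds that form and break there? Does H9 stand nearer to C9 or to O8?

The calculation places these three bonds at 1.40 Å for O8-H9 and 2.11 Å for O6-C7 and 1.27 Å for C9-H9 at the saddle. The reactant has O6-C7 of length 1.45 Å at the reactant end and C9-H9 measuring 1.10 Å at the reactant end of the path. Acetic acid has an O8-H9 separation of 0.99 Å at the product end of the path.

How much bonding do these distances carry? Here bond orders are Wiberg's, computed with GFN2-xTB. Around H9 the computation finds C9-H9 with a bond order of 0.49 at the saddle point and O8-H9 with a bond order of 0.30. At the ring carbon C7 there is O6-C7 with a bond order of 0.25. Within the acetate, the two carbon-oxygen bonds show C1-O8 with a bond order of 1.45 and C1-O6 with a bond order of 1.45. For the ring bond, the computed structure has C7-C9 with a bond order of 1.33.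

What does this arrangement cost in energy?

Both energies and geometries were computed with a neural network potential named OrbMol v2. The potential imitates ωB97M-V in def2-TZVPD. Every electronic energy holds a correction from a small network trained on like steps at the potential's target DFT level.

Throughout, the measure is gas-phase electronic energy, from the reactant-side minimum.

The step comes out with an activation barrier of 51.9 kcal/mol. The barrier rests on one starting conformer.

And how do the two sides compare? The calculation finds a reaction energy that comes to -2.3 kcal/mol, from one end of the path to the other, with the products still together as one complex. Zero-point energy is missing from the electronic energies, and a hydrogen moves in this step. Not drawn is a hydrogen bond at the end, from the former H9 to a hydroxyl oxygen.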